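Student: When the alkoxide meets this epoxide, what really happens at the ring carbon?

Which bonds change in this step, and how far have they come at the top of the barrier? Start from the drawing, `CC(C)[O-:4].COC[C@H]1[CH2:3][O:2]1>>COC[C@@H]([CH2:3][O:4]C(C)C)[O-:2]`. To name the players, partner A is `CC(C)[O-:4]`, which bears O4, and partner B is `COC[C@H]1[CH2:3][O:2]1`, which bears O2 and C3. O4 carries the formal negative charge and sits on a carbon with two methyl groups. C3 is the methylene carbon of the three-membered ring, and O2 is the ring oxygen. The other ring carbon bears a methoxymethyl group and is a stereocentre; it takes no part in the bond changes. In the product `COC[C@H]([O-:2])[CH2:3][O:4]C(C)C` the formal negative charge stands on O2. So the drawing asks for two things: O4-C3 forms, and C3-O2 breaks, which opens the ring.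

From which side does O4 come to C3? The optimised saddle point shows an angle O4-C3-O2 of 166° at the transition state. What are the distances there? In that structure O4-C3 at the transition state, 2.16 Å, is longer than C3-O2, 1.76 Å. For reference, the ring starts with C3-O2 at 1.44 Å at the reactant end of the path, and the new ether link ends as O4-C3 at 1.43 Å at the product end of the path.

How much bonding has changed by then? A word on the yardstick: bond orders are Wiberg bond orders in the IAO basis and charges are IAO charges, at B3LYP-D3(BJ)/ma-def2-SVP (with p functions on hydrogen). By that yardstick O4-C3 has made 28% of its change in bond order at the transition state, and C3-O2 has made 39% of its change in bond order. Where between the two ends does this place the saddle point? According to the calculation, the transition state is early, and the path has a single stage.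

Where does the negative charge go? The attacking oxygen begins as O4 with a charge of -1.01 e at the reactant end of the path and is found as O4 with a charge of -0.80 e at the transition state. The ring oxygen begins as O2 with a charge of -0.47 e at the reactant end of the path and is found as O2 with a charge of -0.69 e at the transition state.

Now to the energies, and their convention comes with them: barriers are counted from the complex of the two partners; the geometries were optimised in that medium too; unless something else is named they are given in electronic energy, in a conductor-like polarizable continuum model of methanol, at ωB97M-V/def2-TZVP//B3LYP-D3(BJ)/ma-def2-SVP (with p functions on hydrogen). What does it cost to bring each partner into shape? Here the electronic distortion energy of partner B at B3LYP-D3(BJ)/ma-def2-SVP (with p functions on hydrogen) in a conductor-like polarizable continuum model of methanol, 18.2 kcal/mol, is larger than that of partner A, 0.1 kcal/mol. How high is the climb itself? The computed path has a barrier in electronic energy above the complex of the two partners at ωB97M-V/def2-TZVP//B3LYP-D3(BJ)/ma-def2-SVP (with p functions on hydrogen) in a conductor-like polarizable continuum model of methanol that comes to 13.2 kcal/mol. And where does the step end? The calculation gives a reaction energy of -24.5 kcal/mol in electronic energy between the minima at the two ends of the path at ωB97M-V/def2-TZVP//B3LYP-D3(BJ)/ma-def2-SVP (with p functions on hydrogen) in a conductor-like polarizable continuum model of methanol.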